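`[H]/N=[CH:7]\[C:3](N)=[CH:1]/[NH2:2]`

In `[H]/N=[CH:7]\[C:3](N)=[CH:1]/N` three carbons form a chain. The central carbon, C3, carries an amino group and is joined to C1 by a double bond and to C7 by a single bond. C1 bears one hydrogen and a second amino group, attached through N2. C7 is the carbon of the imine group and bears H7. Two groups on this chain are placed to move between the terminal carbons: H7 on C7 and the amino group on C1. Each choice opens a path of its own.

Path 2 moves the hydrogen, as in `[H]/N=[CH:7]\[C:3](N)=[CH:1]/N>>N=[C:7]=[C:3](N)[CH2:1]N`. C1-H7 forms and C7-H7 breaks. C3-C7 rises to a double bond and C3-C1 drops to a single bond. The chain stays whole, and the product is `N=C=C(N)CN`.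

Path 1 moves the amino group, as in `[H]/N=[CH:7]\[C:3](N)=[CH:1]/[NH2:2]>>N[C:3]#[CH:1].[H]/N=[CH:7]\[NH2:2]`. N2-C7 forms, while C3-C7 and N2-C1 break. C3-C1 rises to a triple bond. The chain comes apart in this one step, and the two products are `C#CN` and `[H]/N=C\N`. On both paths the reacting atoms form a ring of four atoms at the transition state.

Three questions are open. How far have the changing bonds come at each transition state? How high is each barrier? Where does each path end in energy?

Bond orders are Wiberg bond orders in the IAO basis and charges are IAO charges, at B3LYP-D3(BJ)/def2-SVP. For the hydrogen shift, the two forming and breaking bonds have made 46% of their change in bond order on average at the transition state of path 2, and the same structure has a synchronicity of 0.93 at the transition state of path 2. For the amino shift, the three forming and breaking bonds have made 62% of their change in bond order on average at the transition state of path 1, and this structure has a synchronicity of 0.88 at the transition state of path 1.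

Energies come next. Unless something else is named, an energy here is an electronic energy at ωB97M-V/def2-TZVP on geometries from B3LYP-D3(BJ)/def2-SVP in the gas phase, and a barrier is counted from the minimum at the reactant end of the path. Both paths start from the same minimum, `[H]/N=C\C(N)=C/N`. Going from path 1 to path 2 lowers the barrier in electronic energy above the minimum at the reactant end of the path at ωB97M-V/def2-TZVP//B3LYP-D3(BJ)/def2-SVP in the gas phase by 11.1 kcal/mol, from 89.2 kcal/mol to 78.1 kcal/mol. Of the two routes, path 2 is favoured over path 1, of the paths computed.

The products differ in kind: one molecule on one path, two molecules on the other. What do the two ends of the paths come to? The reaction energy in electronic energy between the minima at the two ends of the path at ωB97M-V/def2-TZVP//B3LYP-D3(BJ)/def2-SVP in the gas phase on path 1, 28.0 kcal/mol, is higher than that on path 2, 14.6 kcal/mol.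

Where along its path does each transition state stand? The transition state of path 2 is central, and the transition state of path 1 is late.

Path 1 has three forming and breaking bonds to compare at its saddle point, all of them around the migrating nitrogen and the carbon skeleton. Which of them have come furthest? At the transition state of path 1, N2-C7 is further along than C3-C7, and at the transition state of path 1, C3-C7 is less advanced than N2-C1.

The same two saddle points also carry energies from the geometry optimisations themselves. The hydrogen shift has a barrier of 74.6 kcal/mol in electronic energy above the minimum at the reactant end of the path at B3LYP-D3(BJ)/def2-SVP in the gas phase on path 2. The amino shift has a barrier of 88.1 kcal/mol in electronic energy above the minimum at the reactant end of the path at B3LYP-D3(BJ)/def2-SVP in the gas phase on path 1.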